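`c1coc([C@@H:3]([CH2:2][CH:9]=[CH2:4])[CH:6]=[CH2:7])c1`

Two bonds carry this step: C4-C7 forms and C2-C3 breaks. In the starting diene `c1coc([C@@H:3]([CH2:2][CH:9]=[CH2:4])[CH:6]=[CH2:7])c1`, C3 bears the furan ring, the vinyl group made of C6 and C7, and the allyl chain that runs from C2 through C9 to C4. In the product `c1coc(/[CH:3]=[CH:6]\[CH2:7][CH2:4][CH:9]=[CH2:2])c1`, C3 has let go of C2, and C7 is tied to C4. The double bonds move along with this: C3-C6 rises to a double bond next to the furan and C9-C2 rises to a double bond at the chain end, while C6-C7 drops to a single bond and C4-C9 drops to a single bond.

At the saddle point the six reacting atoms C2, C3, C6, C7, C4 and C9 form a ring of chair shape. That saddle point, and the minima on both sides of it, were optimised at B3LYP-D3(BJ)/def2-SVP in the gas phase. Every other level named below is a single point on those geometries.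

What I want to learn as a user of such results is plain. How high is the barrier at the level of the geometries? What do the other levels make of the same step? How does the energy of reaction come out?

A word on conventions comes before any energy: energies are given in electronic energy at B3LYP-D3(BJ)/def2-SVP in the gas phase, unless something else is named, and a barrier is counted from the reactant at its lowest located minimum.

For the climb from the diene to the chair, on the geometries optimised at B3LYP-D3(BJ)/def2-SVP, the saddle point's and those of the minima on both sides, the barrier in electronic energy above the reactant at its lowest located minimum in the gas phase comes to 28.4 kcal/mol at B3LYP-D3(BJ)/def2-SVP, 32.0 kcal/mol at B3LYP/def2-SVP, 28.1 kcal/mol at B3LYP-D3(BJ)/6-31G(d) and 37.1 kcal/mol at ωB97M-V/def2-TZVP.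

Now the energy of reaction. The geometries' own level yields a reaction energy in electronic energy between the separate, relaxed molecules of the two sides at B3LYP-D3(BJ)/def2-SVP in the gas phase that comes to -6.7 kcal/mol. With the dispersion term left out, one obtains a reaction energy in electronic energy between the separate, relaxed molecules of the two sides at B3LYP/def2-SVP//B3LYP-D3(BJ)/def2-SVP in the gas phase that comes to -6.8 kcal/mol. The second basis set comes next, with a reaction energy in electronic energy between the separate, relaxed molecules of the two sides at B3LYP-D3(BJ)/6-31G(d)//B3LYP-D3(BJ)/def2-SVP in the gas phase that comes to -6.6 kcal/mol. The remaining level returns a reaction energy in electronic energy between the separate, relaxed molecules of the two sides at ωB97M-V/def2-TZVP//B3LYP-D3(BJ)/def2-SVP in the gas phase that comes to -2.8 kcal/mol.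

Then the shifts of the barrier against the geometries' own level, in the same order. As for dispersion, at B3LYP-D3(BJ)/def2-SVP, in electronic energy, the D3(BJ) dispersion term lowers the barrier, counted from the reactant at its lowest located minimum, by 3.6 kcal/mol. On the basis set, in electronic energy in the gas phase, the change from B3LYP-D3(BJ)/def2-SVP to B3LYP-D3(BJ)/6-31G(d)//B3LYP-D3(BJ)/def2-SVP moves the barrier, counted from the reactant at its lowest located minimum, by 0.4 kcal/mol, which counts as about the same. Finally, in electronic energy in the gas phase, the change from B3LYP-D3(BJ)/def2-SVP to ωB97M-V/def2-TZVP//B3LYP-D3(BJ)/def2-SVP raises the barrier, counted from the reactant at its lowest located minimum, by 8.6 kcal/mol.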